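Student: In `c1n2c(c3cc(c(cc3c1)O)OC)c(F)c1c2c(oc2[c:4]c(OC[CH:5]=[CH2:6])c(OC)cc21)=O>>COc1cc2c3c(c4c(c(oc5[c:4]6c(c(cc54)OC)OC[CH:5][CH2:6]6)=O)n3ccc2cc1O)F`, which bonds change, and how large is the barrier?

Tutor: Let's read the structures together. C6-C4 has to form, and the drawn structures show nothing breaking outright: C6-C5 becomes single. What sits around these atoms? In the reactant, C4 is the ring carbon with the unpaired electron, and it bears no hydrogen. One ring neighbour of C4 carries the oxygen of the allyl group, and the other carries the ring oxygen next to the carbonyl group. C6 is the terminal methylene carbon of the allyl group. Its neighbour C5 bears the methylene group attached to that oxygen. In the product, C5 holds the unpaired electron, and C6 is a methylene link to C4. What happens here is an attack of an aryl radical on an allyl group that makes a six-membered ring.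

Now two questions. How far apart are C6 and C4 in the transition structure? And how does C6-C5 there compare with the drawn double bond? In the calculation, the double bond of the allyl group comes with C6-C5 measuring 1.32 Å in the path's first minimum. Next come a C6-C4 distance of 2.34 Å at the saddle point and a C6-C5 distance of 1.34 Å at the transition state. The two bonds then appear with C6-C4 measuring 1.51 Å in the path's last minimum and a C6-C5 distance of 1.48 Å at the product end.

What remains is the energy: how high is the climb, and where does the step finish? For these numbers, the measure is gas-phase electronic energy, from the reactant-side minimum. Energies and coordinates were produced by OrbMol v2, which is a neural network potential. The climb comes out as a barrier of 5.5 kcal/mol. The step as a whole has a -42.0 kcal/mol reaction energy, from start to end of the path. The path began from one starting conformer. The potential was built to copy ωB97M-V with def2-TZVPD.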